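`CO[c:5]1o[cH:1][cH:8][cH:3]1.O=C[C:4](Br)=[CH2:9]`

On seeing the two structures, the forecaster pictured a single-stage cycloaddition in which the furan ring supplies four carbons and the bromo-substituted alkene two. The forecaster reasoned that the methoxy group and the ring oxygen enrich the one molecule, while it thought that the aldehyde and the bromine deplete the other. A matching of this kind should keep the climb within reach, the forecaster argued. An added cost was expected from the furan giving up its ring stabilisation, and a further one was expected from the way the methoxy-bearing carbon and the aldehyde-bearing carbon come to lie in the product. For the geometry, the forecaster reasoned that C9 is the unsubstituted end of the alkene and that the methoxy group feeds C5, so the bond between these two atoms should be the more developed one; the second premise is mistaken, as the methoxy group makes the far carbon C1, not C5, the nucleophilic end of the diene. The forecaster thought that C4 is on its way to becoming quaternary, so the bond from C1 to C4 was expected to remain the longer of the two. With one bond developed, the other hardly begun and the furan ring expected to have bent out of its flat shape, the forecaster judged that the transition state would be central.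

The drawn structures fix the bookkeeping. In the names used from here on, partner A is `CO[c:5]1[cH:3][cH:8][cH:1]o1`, which bears C1, C3, C5 and C8, and partner B is `[CH2:9]=[C:4](Br)C=O`, which bears C4 and C9. C5-C9 forms and C1-C4 forms, so a new six-membered carbon ring closes, bridged by the furan oxygen. C3-C8 rises to a double bond, while C9-C4 drops to a single bond. The reacting atoms make up a ring of six atoms at the saddle point, in the exo arrangement with the s-cis aldehyde.

The geometry comes next. The optimised saddle point has C5-C9 at 1.92 Å at the transition state. For this bond, the forecast of 2.15 Å for C5-C9 was 0.23 Å too long. The other contact appears as C1-C4 at 2.42 Å. The forecast of 2.50 Å for C1-C4 was 0.08 Å too long, which counts as a hit. The motion across the saddle belongs to a single imaginary frequency of 459i cm-1, and within it C5-C9 makes up 73% of the stretching of the two forming bonds in the imaginary mode.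

How far each bond has come is a matter of bond orders; charges are IAO charges and bond orders are Wiberg bond orders in the IAO basis, at B3LYP-D3(BJ)/def2-SVP. By this count C5-C9 has covered 56% of the way to its product bond order at the transition state, whereas C1-C4 has covered 27% of the way to its product bond order. In the calculation, on average the two forming bonds stand at 42% of their change in bond order. On the place of the saddle point along the path, the blind forecast that the transition state would be central holds: the saddle point is central. Charge has also moved between the molecules: partner A has given up 0.26 e of charge at the transition state.

The height of the climb remains. As a convention, energies are given in electronic energy at ωB97M-V/def2-TZVP//B3LYP-D3(BJ)/def2-SVP in the gas phase, unless something else is named, and a barrier is counted from the separated molecules. Bending the two molecules into their saddle-point shapes has a price, and the electronic distortion energy of partner B at B3LYP-D3(BJ)/def2-SVP in the gas phase, 14.6 kcal/mol, is smaller than that of partner A, 22.6 kcal/mol. Set against this cost is an electronic interaction energy of -26.2 kcal/mol between the two distorted partners at the transition state at B3LYP-D3(BJ)/def2-SVP in the gas phase. The product side is reached with a reaction energy of -18.0 kcal/mol in electronic energy between the separate, relaxed molecules of the two sides at ωB97M-V/def2-TZVP//B3LYP-D3(BJ)/def2-SVP in the gas phase. The calculation finds a 15.8 kcal/mol barrier in electronic energy above the separated molecules at ωB97M-V/def2-TZVP//B3LYP-D3(BJ)/def2-SVP in the gas phase. Against that value, the blind forecast of 19.0 kcal/mol for the barrier in electronic energy above the separated molecules at ωB97M-V/def2-TZVP//B3LYP-D3(BJ)/def2-SVP in the gas phase was 3.2 kcal/mol too high.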